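`CC[C:4]#[N+:7][CH2-:1].C=CC[CH:9]=[CH2:5]>>C=CC[C@@H:9]1[C:4](CC)=[N:7][CH2:1][CH2:5]1`

`CC[C:4]#[N+:7][CH2-:1].C1CC1[CH:9]=[CH2:5]>>CC[C:4]1=[N:7][CH2:1][CH2:5][C@H:9]1C1CC1`

The pair shown is made of two reactions of a single class: each time, from left to right as drawn, a 1,3-dipolar cycloaddition of a nitrile ylide to an alkene.

Both left-hand sides hold the same nitrile ylide, in which C4 carries an ethyl group and a triple bond to N7, and N7, with a formal positive charge, is bonded to the methylene carbon C1, with a formal negative charge. Beside the ylide stands an alkene whose double bond joins the methylene carbon C5 to C9. Each right-hand side is a single neutral molecule, a five-membered ring with one nitrogen atom. Its ring runs from C9 to C4, N7, C1, C5 and back to C9. Two bonds are new in both reactions: C4-C9 forms and C1-C5 forms. C9-C5 drops to a single bond. The carbon-nitrogen triple bond of the left-hand side is a carbon-nitrogen double bond on the right-hand side, and the two formal charges are gone. The group that is changed is the substituent on C9. In the allyl member it is an allyl group, bonded to C9 through its methylene carbon; in the cyclopropyl member it is a cyclopropyl group, bonded to C9 through a ring carbon. On each side of either reaction, that group sits directly on C9, an atom whose bonds change.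

Two reaction energies within 1.0 kcal/mol of each other are too close to call; otherwise the more negative one is named as the lower; the four numbers rest on the structures optimised at B3LYP-D3(BJ)/def2-SVP; either member's reaction energy is a difference between the separate, relaxed molecules of the two sides: right-hand side less left-hand side; gas phase and electronic energy are common to the four reaction energies. At B3LYP/def2-SVP the allyl member shows a reaction energy of -64.6 kcal/mol, the cyclopropyl member one of -64.0 kcal/mol; the two differ by 0.6 kcal/mol: too close to call. Taken at B3LYP-D3(BJ)/def2-SVP, the reaction energy is -73.0 kcal/mol in the allyl member's case and -71.2 kcal/mol in the cyclopropyl member's; the difference comes to 1.8 kcal/mol, and the lower value belongs to the allyl member. Run the cyclopropyl member's reaction forwards and the allyl member's backwards, on paper: the energy of that exchange is the cyclopropyl member's reaction energy less the allyl member's. As the level changes, the allyl member's reaction energy shifts by -8.4 kcal/mol, the cyclopropyl member's by -7.2 kcal/mol; that takes the difference from +0.6 kcal/mol to +1.8 kcal/mol: a change of 1.2 kcal/mol. In this class, where 328 pairs of 315 reactions are counted, 0.7 kcal/mol is the median size of a difference's change, 7.4 kcal/mol that of a reaction energy's shift; in eight pairs out of ten the change is 1.3 kcal/mol or less; for the 192 pairs that can be ranked at B3LYP/def2-SVP, the ranking at B3LYP-D3(BJ)/def2-SVP is the same in 170, reversed in 2 and too close to call in 20; this pair is one of the pairs counted for the class. On a further pair from this class, the difference at B3LYP-D3(BJ)/def2-SVP can be put equal to the one at B3LYP/def2-SVP, a rule that is off by 1.3 kcal/mol or less eight times out of ten; the lower member stays the lower in 170 of 192 pairs that can be ranked; a difference changes by 0.7 kcal/mol in the median, a reaction energy on its own shifts by 7.4 kcal/mol: at least twice as much; agreement between the two settings is counted; the accuracy of either level is a separate matter. The rule, applied to this pair, misses by 1.2 kcal/mol, within the 1.3 kcal/mol allowed; the call is too close at B3LYP/def2-SVP; at B3LYP-D3(BJ)/def2-SVP the lower reaction energy belongs to the allyl member.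

How often such an estimate holds was counted on some computed cases of the class; for further cases it may hold less often.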